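`COc1cc(OC)c[n:3]c1.C[C:8]1(C(F)(F)F)[O:1][O:5]1`

I begin with the groups. C8 bears a methyl group and a trifluoromethyl group, and it is bonded to both O1 and O5. O1 and O5 are bonded to each other. That makes a three-membered ring. The other partner is a six-membered ring with one nitrogen. That nitrogen is N3. N3 bears no substituent, and the two ring carbons next to it bear only hydrogen. The two methoxy groups sit on other carbons of that ring. I write the reaction out: `COc1cc(OC)c[n:3]c1.C[C:8]1(C(F)(F)F)[O:1][O:5]1>>COc1cc(OC)c[n+:3]([O-:1])c1.C[C:8](C(F)(F)F)=[O:5]`.

As drawn, from left to right, this step is an oxidation of a pyridine at nitrogen to its N-oxide by a dioxirane.

Now I read the changes off the drawing. N3-O1 forms. O1-O5 breaks. O1-C8 breaks. One bond forms and two break. So O1 moves from C8 and O5 onto N3. O5 stays on C8, and O5-C8 rises to a double bond.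

Then I recall what a forecaster expected from these structures alone. The forecaster pictured the lone pair on N3 attacking O1 along the O1-O5 axis. The forecaster reasoned that O1-O5 would go first under that direct attack and that N3-O1 would trail it. It expected one transition state on a path of two stages: peroxide cleavage with N3-O1 formation, then expulsion of the ketone. The forecaster reasoned that a strongly exothermic step should reach its transition state early. The forecaster argued that the trifluoromethyl group would make the ring oxygens more electrophilic and that the methoxy groups would make N3 a better donor. It then guessed a figure for the barrier.

Now I walk the path. Unless something else is named, barriers are counted from the complex of the two partners and given in electronic energy, in the gas phase, at B3LYP-D3(BJ)/def2-SVP. Bond orders are Wiberg bond orders in the IAO basis.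

Where does the transition state lie? The transition state is reached at 41% of the stretch of the path in which the bonds change. How high is it? The calculation gives a 17.2 kcal/mol barrier in electronic energy above the complex of the two partners at ωB97M-V/def2-TZVP//B3LYP-D3(BJ)/def2-SVP in the gas phase. Beside it stands an 8.3 kcal/mol barrier in electronic energy above the complex of the two partners at B3LYP-D3(BJ)/def2-SVP in the gas phase. The blind forecast of 12.0 kcal/mol for the barrier in electronic energy above the complex of the two partners at B3LYP-D3(BJ)/def2-SVP in the gas phase turned out 3.7 kcal/mol too high. The blind forecast that the transition state would be early holds: the three forming and breaking bonds have made 33% of their change in bond order at the transition state, on average: by that measure (under 40% early, over 60% late) it is early; where it lies on the way, in per cent of the stretch, is another measure.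

I read N3-O1, O1-O5 and O1-C8 next. 49% of the way along the stretch of the path in which the bonds change, the electronic energy at B3LYP-D3(BJ)/def2-SVP in the gas phase lies 7.7 kcal/mol above the complex of the two partners; N3-O1 measures 1.75 Å (bond order 0.58), O1-O5 measures 1.98 Å (0.38), O1-C8 measures 1.47 Å (0.80).

Do the bonds change together or one after the other? Along the path O1-C8 lags behind O1-O5. The blind forecast that O1-O5 would change before N3-O1 along the path has the numbers leaning for it: the bond orders put O1-O5 ahead, though not by enough on every measure for a firm call. On the shape of the path, the forecast that the path would run in two stages does not hold: along the path the bonds change in one stage.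

I read N3-O1 and O1-C8 once again. 97% of the way along the stretch of the path in which the bonds change, the electronic energy at B3LYP-D3(BJ)/def2-SVP in the gas phase lies 26.7 kcal/mol below the complex of the two partners; N3-O1 measures 1.28 Å (bond order 1.20), O1-O5 measures 2.47 Å (0.06), O1-C8 measures 2.02 Å (0.17). At 97% of that stretch the path is not yet at its end: the energy there lies 12.2 kcal/mol above the minimum at the product end of the path. This step comes with a reaction energy of -38.9 kcal/mol in electronic energy between the minima at the two ends of the path at B3LYP-D3(BJ)/def2-SVP in the gas phase.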